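In `CC[C:4](C)=[N+:2]=[N-:8].C[Se][CH:5]=[CH2:9]>>CC[C@:4]1(C)[N:2]=[N:8][C@H:5]([Se]C)[CH2:9]1`, C4-C9 and N8-C5 have to be made, and the double bonds C4-N2 and C9-C5 each drop to a single bond. The step drawn here, read from left to right, is a 1,3-dipolar cycloaddition of a diazo compound to an alkene. The diazo partner carries a methyl group and an ethyl group on C4, which bears no hydrogen. C4 is doubly bonded to N2, which has the formal positive charge, and N2 is doubly bonded to the terminal N8, which has the formal negative charge. The alkene partner is methyl vinyl selenide. C5 bears one hydrogen and a selenium atom, and that selenium also carries a methyl group. C9 is a methylene end with two hydrogens. The product is a neutral molecule with no formal charges: a five-membered ring that runs C4, N2, N8, C5, C9 and back to C4, with N2-N8 as its one double bond. Both nitrogens of this ring are bonded only to each other and to a ring carbon. C9 is the ring methylene between C4 and C5. C4 and C5 are stereocentres in the product as drawn.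

Each reaction energy is taken between the separate, relaxed molecules of the two sides; electronic energies in the gas phase are used throughout; both levels are run on one set of geometries, from B3LYP-D3(BJ)/def2-SVP. The reaction energy of this step is -38.9 kcal/mol at M06-2X/def2-TZVP, -43.4 kcal/mol at ωB97M-V/def2-TZVP; that is a shift of -4.5 kcal/mol. For this class (719 counted steps), shifts run from -4.9 kcal/mol to -3.6 kcal/mol in eight cases of ten, with a median of -4.3 kcal/mol; among those counted, this step lies inside that span. On a further step of the class, the reaction energy at ωB97M-V/def2-TZVP is estimated as the one at M06-2X/def2-TZVP less 4.3 kcal/mol, allowing 0.7 kcal/mol, that span's farthest reach from its median; that margin is on the change of level alone. For this step the rule yields -38.9 kcal/mol less 4.3 kcal/mol, that is -43.2 kcal/mol; the calculation at ωB97M-V/def2-TZVP has -43.4 kcal/mol; the difference, 0.2 kcal/mol, is inside the margin.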